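`COC(=O)[C@@]1(CO)C[C@:1]2(C)[N:6]=[CH:4][C@H:7]1[N:9]=[N:5]2`

The question is which bonds change when the bicyclic reactant of this step gives up dinitrogen, how its barrier stands between two kinds of calculation and within its class, and what to allow for on a next step of that class. Read off the drawing, C1 bears a methyl group and C7 a hydrogen, next to C7 stands a quaternary carbon with an ester group and a hydroxymethyl group, next to C1 stands a methylene carbon, and the step is `COC(=O)[C@@]1(CO)C[C@:1]2(C)[N:6]=[CH:4][C@H:7]1[N:9]=[N:5]2>>COC(=O)[C@@]1(CO)C[C:1](C)=[N:6][CH:4]=[CH:7]1.[N:9]#[N:5]`. The step drawn here, read from left to right, is a retro-Diels-Alder loss of dinitrogen from the bicyclic adduct of an azine and an alkene. The reactant has C1 and C7 as bridgeheads, joined by three bridges of two atoms each: N5 double-bonded to N9, N6 double-bonded to C4, and the methylene carbon bonded to the quaternary carbon. Each pair of bridges closes a six-membered ring. C1 carries N5 and N6 besides the methyl group and the methylene carbon; C7 carries N9 and C4 besides its hydrogen and the quaternary carbon. C4 bears one hydrogen. Two bonds break: C1-N5 breaks, and N9-C7 breaks as well. N5 and N9 leave as dinitrogen, and N5-N9 rises to a triple bond. In the remaining skeleton C1-N6 rises to a double bond, C7-C4 rises to a double bond, and C4-N6 drops to a single bond. The organic product is monocyclic: a six-membered ring with N6 as its one nitrogen, in which C1, C4 and C7 each stand in a double bond. Counted from the reactant at its lowest located minimum: electronic energies, gas phase, geometries from B3LYP-D3(BJ)/def2-SVP throughout. This step's barrier is 8.9 kcal/mol at B3LYP-D3(BJ)/def2-SVP and 7.1 kcal/mol at B3LYP-D3(BJ)/def2-TZVP: it moves by -1.8 kcal/mol. Among the 376 steps of its class computed alike the median move is -1.3 kcal/mol; between -1.5 kcal/mol and -1.1 kcal/mol lie eight of ten: this step lies under the lower end of that span. For a next step of this class computed alike: add the class's median to the barrier at B3LYP-D3(BJ)/def2-SVP and allow for 0.2 kcal/mol: in eight of ten or more of these steps the sum lay that near the barrier at B3LYP-D3(BJ)/def2-TZVP. This step's own barriers, 8.9 kcal/mol at B3LYP-D3(BJ)/def2-SVP and 7.1 kcal/mol at B3LYP-D3(BJ)/def2-TZVP, differ by 1.8 kcal/mol; the class's median added gives a sum of 7.6 kcal/mol, 0.5 kcal/mol away: outside the allowance. The 376 steps counted include this step.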